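What has to happen in `Cl[C:9][CH2:5]C1CCC1>>Cl/[CH:9]=[CH:5]\C1CCC1`, and what margin do I keep on the barrier of a further reaction of this class?

Start with the bonds: H5-C9 has to be made and H5-C5 has to be broken.

The step drawn here, read from left to right, is a 1,2-shift of hydrogen in a singlet carbene.

Now take the reactant atom by atom. C9 is the carbene carbon. As drawn it carries two bonds and no more: one to chlorine and one to C5. It bears no hydrogen. C5 is a saturated carbon with four single bonds: to C9, to H5, to a second hydrogen that has no label, and to one carbon of a cyclobutyl ring. That ring has four carbons, all of them saturated, and it is joined to the rest of the molecule through that one carbon. The link between C9 and C5 is C5-C9, a single bond as drawn. Chlorine stands on C9 and the ring stands on C5, which places these two groups on neighbouring carbons.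

The hydrogen in both of the bonds named at the start is the same atom, H5, and the two carbons involved are neighbours. The third change lies between those two carbons: C5-C9 rises to a double bond. The list of changes ends there. No bond to chlorine is made or broken, the unnamed hydrogen remains on C5, and no bond of the ring changes. Reactant and product have the same atoms, and nothing enters or leaves.

The product is an alkene with its new double bond between C5 and C9. C9 now bears chlorine and the former H5, C5 bears the unnamed hydrogen and the cyclobutyl ring, and chlorine and ring are drawn on the same side of the double bond.

B3LYP-D3(BJ)/def2-SVP for energies, geometries and harmonic frequencies alike, an ideal gas at 298.15 K and 1 atm; in this class one molecule passes through the saddle point, and barriers count from the reactant at its lowest located minimum.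

From electronic to Gibbs free energy a barrier adds three changes: zero-point energy, thermal enthalpy, and entropy times minus the temperature.

8.6 kcal/mol in electronic energy, 7.2 kcal/mol in free energy: a correction of -1.4 kcal/mol.

In the 117 reactions counted for this class the median correction is -1.6 kcal/mol, four in five from -2.6 kcal/mol to -0.8 kcal/mol; here it lies inside that range.

Taking 1.6 kcal/mol off the electronic barrier of each of these reactions gave the one in free energy to within 1.0 kcal/mol in at least four cases in five: the margin to keep.

What the median correction gives here, 7.0 kcal/mol, misses the computed 7.2 kcal/mol by 0.2 kcal/mol: inside the margin.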